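`F[C:7]1=[C:4](Cl)[C:2](=[O:6])[C:1](=[O:10])[O:8]1`

Note to self: read the drawing closely. Fluorine sits on C7 and chlorine on C4, and these two carbons share the double bond of the ring, C4-C7. O8 is the ring oxygen, bonded to C7 on one side and to C1 on the other. C1 carries the carbonyl oxygen O10, and its neighbour C2 carries the carbonyl oxygen O6, so two carbonyl carbons stand next to each other, joined by C1-C2. C2 is also bonded to C4. The ring as drawn has five atoms: O8, C1, C2, C4 and C7. The molecule carries no hydrogen atom.

The step as drawn: `F[C:7]1=[C:4](Cl)[C:2](=[O:6])[C:1](=[O:10])[O:8]1>>[O+:10]#[C-:1].F[C:7](=[O:8])[C:4](Cl)=[C:2]=[O:6]`.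

The step drawn here, read from left to right, is a loss of carbon monoxide from a furan-2,3-dione to an alpha-oxoketene.

Two bonds break, O8-C1 and C1-C2, and both of them sit on C1. These are the two ring bonds at that carbon, so the ring opens and C1 departs with O10 as carbon monoxide. C1-O10, a double bond as drawn, rises to a triple bond, with a formal negative charge on C1 and a formal positive charge on O10. The other product is an open chain. O8 stays on C7, and O8-C7 rises to a double bond, so C7 now bears fluorine and a carbonyl oxygen. C4-C7 drops to a single bond. Each halogen stays on its carbon, and C4 still bears chlorine. C2-C4 rises to a double bond, and C2 now bears two double bonds, one to C4 and one to O6.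

Gas phase, electronic energies, barriers from the reactant at its lowest located minimum; the geometries come from B3LYP-D3(BJ)/def2-SVP.

The barrier of this step: 17.1 kcal/mol at B3LYP/def2-SVP; 17.0 kcal/mol at B3LYP-D3(BJ)/def2-SVP; the move, -0.1 kcal/mol.

Its class, 219 steps computed alike, has a median of -0.5 kcal/mol for that change, with eight of ten from -1.0 kcal/mol to -0.2 kcal/mol: this step lies over the upper end of that span.

The class's median move, -0.5 kcal/mol, is small: what counts on a next step of this class computed alike is the allowance: the barrier at B3LYP/def2-SVP with the median added came within 0.5 kcal/mol of the barrier at B3LYP-D3(BJ)/def2-SVP in eight of ten or more of these steps.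

Tried on this step: 16.6 kcal/mol expected, 17.0 kcal/mol found at B3LYP-D3(BJ)/def2-SVP: off by 0.4 kcal/mol, inside the allowance.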